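`[Pd+:6](<-[P:4](C(C)C)(C(C)C)C(C)C)(<-[OH:3][B-:1]([c:5]1ccc(cc1)F)(O)O)[c:2]1cc(cnc1N1CCN(C(NC(=O)c2ccccc2)=O)CC1)C(OCC)=O`

Next to Pd6 sit three groups: a pyridine ring held through its carbon C2, the phosphorus P4, and the oxygen O3, which also carries B1. You asked which group moves, and the step itself holds the answer.

`[Pd+:6](<-[P:4](C(C)C)(C(C)C)C(C)C)(<-[OH:3][B-:1]([c:5]1ccc(cc1)F)(O)O)[c:2]1cc(cnc1N1CCN(C(NC(=O)c2ccccc2)=O)CC1)C(OCC)=O>>[Pd:6]([c:2]1c(N2CCN(C(NC(c3ccccc3)=O)=O)CC2)ncc(c1)C(=O)OCC)(<-[P:4](C(C)C)(C(C)C)C(C)C)([c:5]1ccc(F)cc1)<-[OH:3][B:1](O)O`

Behind both geometries and energies stands a neural network potential, OrbMol v2. The phosphine is triisopropylphosphine, bound through P4. The pyridine ring is the busy partner: the carbon beside C2 holds a piperazine and also touches the ring nitrogen, an ethyl ester sits further round, and the far piperazine nitrogen carries a urea that ends in a benzoyl group. Over on B1 we find O3, a pair of hydroxyl groups and a para-fluorophenyl ring attached through C5. In the start drawing Pd6 carries a plus charge and B1 a minus charge; the end drawing has neutral atoms at both places. Compare the ends and you see the para-fluorophenyl ring leave B1 and settle on Pd6, while O3 keeps B1 tied to the metal.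

The change drawn is a transmetalation from boron to palladium. Pd6-C5 forms and C5-B1 breaks.

Now for what the drawing leaves open. Where does C5 sit at the start? The drawing leaves it out, but C5 bridges B1 and Pd6 from the start. How are the groups arranged around the metal? Around Pd6, C5 faces P4 and O3 faces C2 in the transition state. What happens to the bond that forms? Pd6-C5 is 2.33 Å in the first minimum, 2.15 Å at the transition state and 2.04 Å in the second minimum. And the bond that breaks? In the first minimum C5-B1 is 1.66 Å, at the saddle point 2.03 Å. The angle Pd6-C5-B1 is 83° in the first minimum and 76° at the saddle point. What does boron do as the ring departs? At the saddle point the sum of the three oxygen-boron-oxygen angles at B1 comes to 343°; it is 329° in the first minimum and 360° in the second minimum.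

The potential was trained to match ωB97M-V/def2-TZVPD. Do the groups that stay on the metal take part? Pd6-O3 runs from 2.13 Å in the first minimum to 2.17 Å in the transition state. Pd6-P4 passes from 2.27 Å through 2.33 Å at the saddle point to 2.41 Å. The angle C2-Pd6-O3 is 170° in the first minimum, 169° at the saddle and 171° in the second minimum.

Gas-phase electronic energy is meant, measured from the starting minimum, unless said otherwise. What does the step cost? The path passes a saddle point 12.4 kcal/mol above the start in electronic energy, and the thermal treatment gives a free energy barrier of 11.3 kcal/mol at 298 K (low modes after Grimme). The barrier belongs to one starting conformer.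

Where does the end lie against the start? The end minus the start comes to 0.7 kcal/mol in electronic energy, and the two count as level. In free energy at 298 K the end lies at -0.4 kcal/mol against the start.

Only this step of the coupling was computed, starting from the bound boronate.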